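The forecaster had the drawing of the step in front of it: `CC[C:8]#[N+:7][O-:3].CCOC(=O)[C:9]#[CH:5]>>CCOC(=O)[c:9]1[o:3][n:7][c:8](CC)[cH:5]1`. The bonds that change were named, and so were the level and the medium. Every number of the calculation was hidden from it: no energy, no length, no charge, no orbital level.

The step drawn here, read from left to right, is a 1,3-dipolar cycloaddition of a nitrile oxide to an alkyne.

Partner A is `CC[C:8]#[N+:7][O-:3]`, which bears O3, N7 and C8, and partner B is `[CH:5]#[C:9]C(=O)OCC`, which bears C5 and C9.

What can be read off the drawing? C8 carries the ethyl group and is bonded to N7, which is bonded to O3. C9 carries the ester group and is triply bonded to C5, which carries a hydrogen. Two bonds form, C8-C5 and O3-C9, and the five atoms O3, N7, C8, C5 and C9 close into a ring. The ethyl group and the ester group stay on that ring as side chains.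

How should the two ends meet? The forecaster reasoned that the ester group on C9 would draw electron density out of the triple bond. It expected C5 to be the electron-poor end of that bond. The forecaster mistook C8 for the more nucleophilic end of the dipole, which in a nitrile oxide is the oxygen, and so took O3 for the harder, less reactive one. On that premise, it expected the main orbital interaction to run from C8 toward C5. O3-C9 should then trail because it would link what the forecaster took for the two less reactive ends.

Where on the path should the saddle point lie? The forecaster expected closing the ring to release a large amount of energy. It reasoned that this would put the transition state early, with both forming bonds still long. The forecaster guessed a barrier above the complex of the two partners. It guessed a length for each forming bond and expected C8-C5 to be the shorter.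

Now the calculation, and first the height of the climb. Unless the sentence names something else, read every energy as electronic energy at M06-2X/def2-TZVP on geometries from B3LYP-D3(BJ)/def2-SVP in the gas phase and every barrier as measured from the complex of the two partners. The path has a single stage, and its saddle point carries a single imaginary frequency of 412i cm-1. How high does that saddle point stand? Level after level on the same structures (the saddle point and the minima on both sides, from B3LYP-D3(BJ)/def2-SVP), the barrier in electronic energy above the complex of the two partners in the gas phase reads 16.2 kcal/mol at B3LYP-D3(BJ)/def2-SVP, 19.7 kcal/mol at M06-2X/6-311+G(d,p), 18.2 kcal/mol at ωB97M-V/def2-TZVP, 18.9 kcal/mol at ωB97X-D/def2-SVP and 19.9 kcal/mol at M06-2X/def2-TZVP. The blind forecast of 12.5 kcal/mol for the barrier in electronic energy above the complex of the two partners at M06-2X/def2-TZVP//B3LYP-D3(BJ)/def2-SVP in the gas phase lies 7.4 kcal/mol under the calculated value.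

What does the step yield from end to end? Over the whole path, the calculation arrives at a reaction energy that comes to -77.6 kcal/mol between the minima at the two ends of the path, in electronic energy at M06-2X/def2-TZVP//B3LYP-D3(BJ)/def2-SVP in the gas phase.

What does a surrounding continuum do to the barrier? The barrier, counted from the separated molecules, moves by 0.2 kcal/mol on the way from the gas phase into the SMD (solvation model based on density) continuum model of acetonitrile, at B3LYP-D3(BJ)/def2-SVP, in electronic energy: the two values count as about the same. Likewise, the barrier, counted from the separated molecules, moves by 0.7 kcal/mol on the way from the gas phase into the SMD (solvation model based on density) continuum model of toluene, at B3LYP-D3(BJ)/def2-SVP, in electronic energy: the two values count as about the same.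

How is the cost of reaching the saddle point shared between the partners? The electronic distortion energy of partner A at B3LYP-D3(BJ)/def2-SVP in the gas phase, 14.5 kcal/mol, is larger than that of partner B, 5.2 kcal/mol. Once they are in that shape, the calculation finds an electronic interaction energy of -12.1 kcal/mol between the two distorted partners at the transition state at B3LYP-D3(BJ)/def2-SVP in the gas phase.

Which pair of frontier orbitals lies closer in energy? Partner A has the HOMO of partner A at -6.8 eV at B3LYP-D3(BJ)/def2-SVP and the LUMO of partner A at 0.5 eV at B3LYP-D3(BJ)/def2-SVP. Partner B has the HOMO of partner B at -7.8 eV at B3LYP-D3(BJ)/def2-SVP and the LUMO of partner B at -1.4 eV at B3LYP-D3(BJ)/def2-SVP. The gap from the HOMO of partner A to the LUMO of partner B at B3LYP-D3(BJ)/def2-SVP, 5.4 eV, is smaller than the gap from the HOMO of partner B to the LUMO of partner A at B3LYP-D3(BJ)/def2-SVP, 8.3 eV.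

One convention comes first for what remains: by bond order is meant the Wiberg bond order in the IAO basis, by charge the IAO charge, at B3LYP-D3(BJ)/def2-SVP. How much charge has moved at the saddle point? Partner A has given up 0.07 e of charge at the transition state, and partner B has taken up 0.07 e of charge at the transition state.

The geometry of the saddle point is the next question. The optimised structure has C8-C5 at 2.15 Å at the transition state. The forecast of 2.15 Å for C8-C5 is exactly the calculated value and counts as a hit. The second forming bond appears in the same structure as O3-C9 at 2.45 Å. The forecast of 2.40 Å for O3-C9 is 0.05 Å shorter than the calculated value and counts as a hit. The finished ring has C8-C5 at 1.43 Å at the product end of the path and O3-C9 at 1.35 Å.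

How far have the bonds come at the saddle point? The bond order of C8-C5 at the transition state, 0.29, is larger than that of O3-C9, 0.16. Inside the partners, the same structure has a bond order of 1.44 for N7-O3 at the transition state, a bond order of 2.12 for C8-N7 and a bond order of 2.57 for C5-C9. C8-C5 has made 24% of its change in bond order, and O3-C9 has made 14% of its change in bond order. The two forming bonds have made 19% of their change in bond order on average. The motion across the saddle point can be read as well: C8-C5 makes up 76% of the stretching of the two forming bonds in the imaginary mode, and O3-C9 makes up 24% of the stretching of the two forming bonds in the imaginary mode. Along the path C8-C5 changes before O3-C9. On the position of the saddle point along the path, the blind forecast that the transition state would be early holds: the saddle point is early.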